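Which bonds have to be made in `COB(OC)/[CH:6]=[CH:7]/[CH:1]=[CH2:9].N#C[C:4]#[CH:3]>>COB(OC)[C@H:6]1[CH:7]=[CH:1][CH2:9][CH:3]=[C:4]1C#N`? Two new bonds form, C9-C3 and C6-C4, and no bond breaks outright. Around them, C9-C1 drops to a single bond, C7-C6 drops to a single bond, and C1-C7 rises to a double bond. C3-C4, drawn triple on the left, stands double on the right. The boron-bearing group stays on C6 and the cyano group on C4. The step drawn here, read from left to right, is a Diels-Alder reaction with an alkyne as the dienophile. At the saddle point the reacting atoms form a ring of six atoms.

That saddle point and the minima on both sides were optimised at B3LYP-D3(BJ)/def2-SVP in the gas phase; every other level you meet here is a single point on those geometries. Two questions are open for you: how high is the barrier at each level, and how far does the number differ from one level to another? What follows is electronic energy at B3LYP-D3(BJ)/def2-SVP in the gas phase, with each barrier counted from the separated molecules, wherever nothing else is named.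

How high is the climb from the two molecules? The calculation gives a barrier that comes to 11.1 kcal/mol in electronic energy above the separated molecules at B3LYP-D3(BJ)/def2-SVP in the gas phase. And the whole step, from left to right? Here you have a reaction energy of -64.5 kcal/mol in electronic energy between the separate, relaxed molecules of the two sides at B3LYP-D3(BJ)/def2-SVP in the gas phase.

Now take the same functional and basis set, stripped of the dispersion term. What stands there? You find a barrier that comes to 20.4 kcal/mol in electronic energy above the separated molecules at B3LYP/def2-SVP//B3LYP-D3(BJ)/def2-SVP in the gas phase. The step as a whole comes out with a reaction energy of -55.6 kcal/mol in electronic energy between the separate, relaxed molecules of the two sides at B3LYP/def2-SVP//B3LYP-D3(BJ)/def2-SVP in the gas phase. What is the dispersion term worth on the barrier? At B3LYP-D3(BJ)/def2-SVP, in electronic energy, the D3(BJ) dispersion term lowers the barrier, counted from the separated molecules, by 9.3 kcal/mol.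

Next, put the dispersion term back and swap the basis set alone. What do you get? Now you are looking at a barrier that comes to 14.1 kcal/mol in electronic energy above the separated molecules at B3LYP-D3(BJ)/def2-TZVP//B3LYP-D3(BJ)/def2-SVP in the gas phase. For the whole step there is a reaction energy of -57.4 kcal/mol in electronic energy between the separate, relaxed molecules of the two sides at B3LYP-D3(BJ)/def2-TZVP//B3LYP-D3(BJ)/def2-SVP in the gas phase. And the shift against the geometry's own level? Going from B3LYP-D3(BJ)/def2-SVP to B3LYP-D3(BJ)/def2-TZVP//B3LYP-D3(BJ)/def2-SVP, in electronic energy in the gas phase, raises the barrier, counted from the separated molecules, by 3.0 kcal/mol.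

Turn to another functional, with the dispersion term, on the basis set of the geometry. What comes out? You meet a barrier that comes to 9.8 kcal/mol in electronic energy above the separated molecules at PBE0-D3(BJ)/def2-SVP//B3LYP-D3(BJ)/def2-SVP in the gas phase. The step itself carries a reaction energy of -75.1 kcal/mol in electronic energy between the separate, relaxed molecules of the two sides at PBE0-D3(BJ)/def2-SVP//B3LYP-D3(BJ)/def2-SVP in the gas phase. The shift? Going from B3LYP-D3(BJ)/def2-SVP to PBE0-D3(BJ)/def2-SVP//B3LYP-D3(BJ)/def2-SVP, in electronic energy in the gas phase, lowers the barrier, counted from the separated molecules, by 1.3 kcal/mol.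

Keep that functional and swap the basis set as before. What now? The calculation has a barrier that comes to 11.9 kcal/mol in electronic energy above the separated molecules at PBE0-D3(BJ)/def2-TZVP//B3LYP-D3(BJ)/def2-SVP in the gas phase. Left to right, you read a reaction energy of -69.2 kcal/mol in electronic energy between the separate, relaxed molecules of the two sides at PBE0-D3(BJ)/def2-TZVP//B3LYP-D3(BJ)/def2-SVP in the gas phase. And against the geometry's own level? Going from B3LYP-D3(BJ)/def2-SVP to PBE0-D3(BJ)/def2-TZVP//B3LYP-D3(BJ)/def2-SVP, in electronic energy in the gas phase, moves the barrier, counted from the separated molecules, by 0.8 kcal/mol: the two values count as about the same.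

One level remains, with a functional and a basis set of its own. What does it give? Here stands a barrier that comes to 16.7 kcal/mol in electronic energy above the separated molecules at M06-2X/6-311+G(d,p)//B3LYP-D3(BJ)/def2-SVP in the gas phase. The step as a whole has a reaction energy of -62.5 kcal/mol in electronic energy between the separate, relaxed molecules of the two sides at M06-2X/6-311+G(d,p)//B3LYP-D3(BJ)/def2-SVP in the gas phase. And its shift? Going from B3LYP-D3(BJ)/def2-SVP to M06-2X/6-311+G(d,p)//B3LYP-D3(BJ)/def2-SVP, in electronic energy in the gas phase, raises the barrier, counted from the separated molecules, by 5.6 kcal/mol.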